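A: The forecaster thought at once of an alkyl group changing partners inside a four-membered arrangement of reacting atoms. The reactant is `CC/C(N)=C\C=O`, with labels `C[CH2:2]/[C:8](N)=[CH:3]\[CH:5]=O`. The products are `CCC=O` and `C#CN`.

B: Read me the bonds off the drawings.

A: C2-C5 forms. C2-C8 breaks, and C5-C3 breaks as well. The four atoms C2, C8, C3 and C5 make up the ring of the transition state. C8 carries the amino group, and C5 is the aldehyde carbon.

B: How did the forecaster get from there to a barrier?

A: The forecaster reasoned that the moving carbon would have to hold on to two centres at once in an awkward geometry. It reasoned that such a four-centre shift should therefore be costly. The forecaster argued that the amino group could feed electrons toward C8 as its bond to the ethyl carbon weakens, and that this should ease the cost somewhat. The forecaster held that the carbonyl group should make C5 a reasonable place for C2 to attach. Even with both helps it expected a high barrier.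

B: And the geometry?

A: The forecaster expected the new bond to be still long at the saddle point. It expected the bond from C2 to C8 to be stretched but still partly there. The forecaster judged the two partial bonds to be about equally developed, so it guessed a central transition state.

B: Now the calculation, geometry before energies.

A: The calculation gives C2-C5 at 1.95 Å and C2-C8 at 2.41 Å and C5-C3 at 1.54 Å at the transition state.

B: What do bond orders mean here?

A: A note on that: the charges are IAO charges and the bond orders are of Wiberg's kind, in the IAO basis, at B3LYP-D3(BJ)/def2-SVP on the data set's geometries. On how far each bond has come: C2-C5 has made 54% of its change in bond order at the transition state, and C2-C8 has made 79% of its change in bond order. These two partial bonds are less equally developed than the forecaster guessed. For the third bond, C5-C3 has made 20% of its change in bond order.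

B: And the mean?

A: The calculation finds that on average the three forming and breaking bonds stand at 51% of their change in bond order, with a synchronicity of 0.70 at the transition state.

B: Before any energy, the convention.

A: The convention is this: what follows is electronic energy at B3LYP-D3/TZVP in the gas phase wherever nothing else is named, with each barrier counted from the reactant as the data set optimised it on its own. The energies are the RGD1 data set's own, at B3LYP-D3/TZVP; the set assigned the saddle point to this reaction with a trained classifier and reports no path followed from it at a DFT level; bond orders and charges are ours, at B3LYP-D3(BJ)/def2-SVP on the data set's geometries.

B: How high is the climb?

A: The calculation gives a barrier of 104.3 kcal/mol in electronic energy at B3LYP-D3/TZVP in the gas phase (above the reactant as the data set optimised it on its own).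

B: And the two sides against each other?

A: The calculation gives a reaction energy of 51.4 kcal/mol in electronic energy at B3LYP-D3/TZVP in the gas phase (between the molecules of the two sides, each as the data set optimised it on its own). For the back reaction it gives a 52.8 kcal/mol reverse barrier in electronic energy at B3LYP-D3/TZVP in the gas phase (above the separate products, each as the data set optimised it on its own).

B: Then the verdicts, item by item. The barrier?

A: On the barrier: the blind forecast of 62.0 kcal/mol for the barrier in electronic energy at B3LYP-D3/TZVP in the gas phase (above the reactant as the data set optimised it on its own) came out 42.3 kcal/mol too low.

B: The new bond?

A: On its length: the blind forecast of 2.15 Å for C2-C5 at the transition state came out 0.20 Å too long.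

B: The bond that C2 gives up?

A: On that length: the forecast of 2.05 Å for C2-C8 came out 0.36 Å too short.

B: And the look of the transition state?

A: On its position: the blind forecast that the transition state would be central holds: this is a central transition state.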